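The question: for the step `[N-:2]=[N+:9]=[O:3].CC(=O)[C:8]#[C:4]C(C)(C)C>>CC(=O)[c:8]1[n:2][n:9][o:3][c:4]1C(C)(C)C`, which bonds are new on the product side, which are gone, and what stands at the reacting atoms?

An acetyl group sits on C8 and a tert-butyl group on C4, the two carbons of the triple bond in `CC(=O)C#CC(C)(C)C`. The other reactant, `[N-:2]=[N+:9]=[O:3]`, is a chain of the three atoms N2, N9 and O3. The step drawn here, read from left to right, is a 1,3-dipolar cycloaddition of nitrous oxide to an alkyne.

In that chain N2 carries the formal negative charge and N9 the formal positive charge, and double bonds link N9 to each end. The two ends of the chain, N2 and O3, are the atoms that take up new partners. On the product side stands one neutral molecule, `CC(=O)[c:8]1[n:2][n:9][o:3][c:4]1C(C)(C)C`, with a ring of five atoms in the sequence C8, N2, N9, O3, C4. Two bonds are new there: O3-C4 joins the oxygen end of the chain to the carbon bearing the tert-butyl group, and N2-C8 joins the nitrogen end to the carbon bearing the acetyl group. No pair of atoms bonded on the reactant side comes apart. C4-C8 drops to a double bond. O3-N9 drops to a single bond. The formal charges on N2 and N9 are gone as well.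

Energies, geometries and harmonic frequencies alike come from B3LYP-D3(BJ)/def2-SVP, gas phase; a reaction energy here is the product side's energy less the reactant side's, taken between the separate, relaxed molecules of the two sides; in this class two molecules become one; free energies are for ideal gases at 298.15 K, each species at 1 atm. This step's reaction energy is -50.4 kcal/mol in electronic energy and -32.6 kcal/mol in free energy: a correction of +17.8 kcal/mol. Two molecules end as one, so free motion has turned into vibration: the entropy term alone comes to +15.8 kcal/mol; the rest of the correction, +2.0 kcal/mol, is zero-point energy and thermal enthalpy. Leaving the class aside and counting all 22,021 computed steps in which two molecules become one, none larger than 28 non-hydrogen atoms, around a median of +18.1 kcal/mol, four in five of the corrections lie from +16.1 kcal/mol to +19.7 kcal/mol; so a step of no known class is estimated by its electronic reaction energy plus 18.1 kcal/mol, with 2.0 kcal/mol as the margin. The margin is too narrow for some kinds of joining, though, whose correction is only about 15 kcal/mol. In this one class 56 steps are counted: median correction +15.6 kcal/mol, four fifths of them between +14.5 kcal/mol and +16.6 kcal/mol; this step lies over that range. The reaction energy in free energy of a further step of this class is estimated by its electronic reaction energy plus 15.6 kcal/mol, the margin being 1.1 kcal/mol (how far that range reaches from its median); what the margin covers is the correction's spread, not the error of a reaction energy. This step by the coarser rule: -32.3 kcal/mol, against -32.6 kcal/mol from the calculation, a gap of 0.3 kcal/mol, inside that rule's margin of 2.0 kcal/mol. By the class's rule the estimate is -50.4 kcal/mol plus 15.6 kcal/mol, or -34.8 kcal/mol: a gap of 2.2 kcal/mol to the computed -32.6 kcal/mol, outside that rule's margin of 1.1 kcal/mol; the nearer estimate is the coarser one.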